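A: What does it cost an aryloxide oxygen to pull one carbon off its bromine?

B: Draw the step before we price it. `c1c(ccc2oc(c(C(OCc3cc(Cl)cc[c:4]3[O-:3])=O)cc12)=O)CCl.c1cc(ccc1F)[CH2:2][Br:7]>>c1(=O)oc2c(cc(CCl)cc2)cc1C(OCc1cc(Cl)cc[c:4]1[O:3][CH2:2]c1ccc(F)cc1)=O.[Br-:7]`

A: As drawn, the step is a halide displacement at carbon by an aryloxide.

B: Which bonds have to change?

A: O3-C2 forms and C2-Br7 breaks. In the substrate O3 is drawn as an anion and is bonded to the ring carbon C4. C2 is a methylene carbon that carries Br7 and a benzene ring, with fluorine on the opposite ring position.

B: What else stands in the substrate?

A: A chlorine on the same ring as O3, an ester link, and a chloromethyl group on the fused ring system. The drawn step leaves all three untouched.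

B: And the product side?

A: There is one anion on each side of the arrow. In the products that anion is Br7, and O3 is bonded to both C4 and C2.

B: How long are O3-C2 and C2-Br7 in the transition structure, and how much bond does each carry?

A: One convention for this: bond orders (Wiberg) and charges are from GFN2-xTB. The saddle point shows 2.06 Å for O3-C2 and 2.44 Å for C2-Br7 in the transition structure.

B: Set against what?

A: Against C2-Br7 measuring 1.97 Å at the path's start and O3-C2 measuring 1.44 Å at the product end of the path.

B: And the bond orders of that structure?

A: The computation shows O3-C2 with a bond order of 0.30 in the transition structure and C2-Br7 with a bond order of 0.50.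

B: The ring bond C4-O3 is drawn single on both sides. What does the calculation show for it?

A: It shows C4-O3 with a bond order of 1.32.

B: Which partner gives electrons?

A: The substrate has given up charge at the transition state, and the fluorobenzyl bromide has taken up charge at the saddle point.

B: Now the price of the step.

A: For the energies, gas-phase free energy (298 K and 1 atm, low modes treated after Grimme) is meant, counted from the complex of both partners, save where noted. Energies and structures are those of a neural network potential named OrbMol v2. The step carries a barrier of 16.2 kcal/mol. A single initial conformer underlies the barrier. The potential imitates ωB97M-V in def2-TZVPD.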